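`O=[S:1]1(=O)[CH2:3][CH:6]=[CH:4][C@@H:8]1c1ccc(Cl)cc1`

The bonds that have to break are C3-S1 and C8-S1, and the drawn reaction joins no two atoms that were apart: `O=[S:1]1(=O)[CH2:3][CH:6]=[CH:4][C@@H:8]1c1ccc(Cl)cc1>>O=[S:1]=O.Clc1ccc(/[CH:8]=[CH:4]\[CH:6]=[CH2:3])cc1`. The step drawn here, read from left to right, is a cheletropic loss of sulfur dioxide from a 3-sulfolene to a diene. The reactant is a cyclic sulfone with a five-membered ring made of S1, C3, C6, C4 and C8. S1 carries two oxygens, each by a double bond, and stands in the ring between C3 and C8. C3 is a methylene carbon. C6 and C4 each bear one hydrogen and share the ring's double bond. C8 bears one hydrogen and a para-chlorophenyl group, and it is drawn as a stereocentre with a defined configuration. On the product side stand two separate molecules. One is sulfur dioxide, S1 with two doubly bonded oxygens. The other is an open chain of four carbons in the order C3, C6, C4, C8, with the para-chlorophenyl group at its C8 end and a methylene end at C3. In that chain C3-C6 rises to a double bond, C4-C8 rises to a double bond, and C6-C4 drops to a single bond. The C4-C8 double bond is drawn cis, with the aryl ring and C6 on the same side. Each reaction energy is taken between the separate, relaxed molecules of the two sides; all energies are electronic energies in the gas phase; the geometries come from B3LYP-D3(BJ)/def2-SVP and stay the same at both levels. This step's reaction energy is 6.4 kcal/mol at B3LYP-D3(BJ)/def2-SVP and 10.1 kcal/mol at B3LYP-D3(BJ)/def2-TZVP; that is a shift of +3.7 kcal/mol. In this class, with 493 steps counted, the same change of level shifts the reaction energy by +4.1 kcal/mol in the median, by +2.3 kcal/mol to +5.6 kcal/mol in eight of ten; this step is among those counted and lies inside that span. Given a further step of the class, the estimate of the reaction energy at B3LYP-D3(BJ)/def2-TZVP is the value at B3LYP-D3(BJ)/def2-SVP plus 4.1 kcal/mol, with a margin of 1.8 kcal/mol, as far as that span reaches from the median; it is the shift's spread that the margin measures: how near either level comes to the true value is another matter. This step by the rule: 6.4 kcal/mol plus 4.1 kcal/mol comes to 10.5 kcal/mol, where B3LYP-D3(BJ)/def2-TZVP gives 10.1 kcal/mol; 0.4 kcal/mol apart, inside the margin.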